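In `C[CH:7]([CH3:5])[S@+:4](C)[CH-:1]c1ccc(C#N)cc1>>C[CH:7]=[CH2:5].C[S:4][CH2:1]c1ccc(C#N)cc1` one bond forms and two break: H5-C1 forms, while H5-C5 and C7-S4 break. C5-C7 rises to a double bond.

Where do these atoms sit in the reactant? C1 carries the formal negative charge and stands next to S4, which carries the formal positive charge. C1 also bears the ring with the cyano group. C7 is the carbon of the isopropyl group that is bonded to S4, and C5 is the methyl carbon of that group that holds H5. H5 therefore moves from C5 to C1, and S4 parts from C7 while it stays attached to C1 and to its methyl group. The atoms that take part are five: H5, C5, C7, S4 and C1. The formal charges are gone on the right-hand side, where two neutral molecules stand.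

The step drawn here, read from left to right, is an alpha',beta elimination of a free sulfonium ylide over five centres, the ylide carbon taking the beta hydrogen, giving an alkene and a sulfide.

How high is the saddle point between these two ends, and is its height a single number? A height needs a convention: unless something else is named, barriers are counted from the reactant at its lowest located minimum and given in electronic energy, in the gas phase, at ωB97M-V/def2-TZVP//B3LYP-D3(BJ)/def2-SVP. On that footing, the step carries a 25.4 kcal/mol barrier above the reactant at its lowest located minimum, in electronic energy at ωB97M-V/def2-TZVP//B3LYP-D3(BJ)/def2-SVP in the gas phase.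

What becomes of that figure when the structures stay as they are and the energy alone is taken at other levels? One set of structures, the saddle point and the minima on both sides as optimised at B3LYP-D3(BJ)/def2-SVP, gives a barrier in electronic energy above the reactant at its lowest located minimum in the gas phase of 14.5 kcal/mol at B3LYP-D3(BJ)/def2-SVP, 15.3 kcal/mol at B3LYP-D3(BJ)/6-31G(d), 21.0 kcal/mol at PBE0-D3(BJ)/def2-TZVP, 20.4 kcal/mol at ωB97X-D/def2-SVP and 25.4 kcal/mol at ωB97M-V/def2-TZVP.

Each figure can also be set against the level on which the structures were optimised. How far does each of the others stand from it? With B3LYP-D3(BJ)/def2-SVP as the reference, B3LYP-D3(BJ)/6-31G(d)//B3LYP-D3(BJ)/def2-SVP moves the barrier, counted from the reactant at its lowest located minimum, by no more than 0.8 kcal/mol, in electronic energy in the gas phase: the two values count as about the same. Next, with B3LYP-D3(BJ)/def2-SVP as the reference, PBE0-D3(BJ)/def2-TZVP//B3LYP-D3(BJ)/def2-SVP gives a barrier, counted from the reactant at its lowest located minimum, that is 6.5 kcal/mol higher, in electronic energy in the gas phase. Then, with B3LYP-D3(BJ)/def2-SVP as the reference, ωB97X-D/def2-SVP//B3LYP-D3(BJ)/def2-SVP gives a barrier, counted from the reactant at its lowest located minimum, that is 5.9 kcal/mol higher, in electronic energy in the gas phase.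

Where does the step lead once the saddle point is passed, with the alkene and the sulfide formed?

The step ends with a -22.9 kcal/mol reaction energy between the minima at the two ends of the path, in electronic energy at B3LYP-D3(BJ)/def2-SVP in the gas phase. The path shows a -22.3 kcal/mol reaction energy between the minima at the two ends of the path, in electronic energy at ωB97M-V/def2-TZVP//B3LYP-D3(BJ)/def2-SVP in the gas phase.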